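Let us start with what the forecaster has in front of it: the drawn structures, the bonds that change, the level, the medium and the question. What it cannot see is any number from the calculation. We put the step on the board: `Br[c:1]1[cH:4][cH:7]o[cH:3]1.FC(F)[CH:5]=[O:8]>>FC(F)[C@@H:5]1[C@@H:7]2O[C@@H:3]([C:1](Br)=[CH:4]2)[O:8]1`.

The step drawn here, read from left to right, is a hetero-Diels-Alder reaction of a diene with a heterodienophile.

Partner A is `Br[c:1]1[cH:4][cH:7]o[cH:3]1`, which bears C1, C3, C4 and C7, and partner B is `[O:8]=[CH:5]C(F)F`, which bears C5 and O8.

Let us walk around the labels. Partner A is a five-membered ring in which C3 and C7 are the two carbons joined to the ring oxygen. C1 carries the bromine and sits between C3 and C4, and C4 is joined to C7. In partner B, C5 carries the difluoromethyl group and a double bond to O8. The drawing has two bonds forming, C7-C5 and C3-O8. In the product C4-C1 rises to a double bond, while C7-C4, C1-C3 and C5-O8 each drop to a single bond. At the transition state the reacting atoms form a ring of six atoms, and the path is the exo one.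

Now the forecaster's reasoning. It reasoned that the ring carbons beside the ring oxygen would be electron rich, and it thought that the difluoromethyl group would make C5 strongly electrophilic. The forecaster concluded that C5 would be the natural point of contact for C7. It reasoned that O8 would be a poor acceptor toward C3, and it thought that the bromine-bearing C1 would slightly lower the nucleophilicity of C3. The forecaster expected a short C7-C5 at the transition state and a considerably longer C3-O8. The barrier should carry three costs: the sacrifice of the ring's stabilisation in partner A, the pairing with a carbonyl in place of an alkene, and the freedom lost when two molecules associate. The forecaster argued that the difluoromethyl group would lower the electronic barrier but would not compensate fully. The forecaster inferred one figure for the free energy of activation from these costs. The forecaster concluded that the transition state would be central, since the step should be roughly thermoneutral to uphill and one forming bond would be partly made while the other stayed long.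

We go to the saddle point itself, and take the carbon-carbon contact to begin with. The optimised structure has C7-C5 measuring 1.89 Å at the transition state. The forecast of 2.05 Å for C7-C5 is 0.16 Å longer than the calculated value.

On the oxygen side, the same structure has C3-O8 measuring 2.04 Å. The forecast of 2.35 Å for C3-O8 is 0.31 Å longer than the calculated value.

For comparison, the closed ring has C7-C5 measuring 1.57 Å at the product end of the path and C3-O8 measuring 1.44 Å.

How far has the bonding come at this point? Charges are IAO charges and bond orders are Wiberg bond orders in the IAO basis, at B3LYP-D3(BJ)/def2-SVP. The calculation finds a bond order of 0.57 for C7-C5 at the transition state and a bond order of 0.35 for C3-O8. C7-C5 has covered 60% of the way to its product bond order, and C3-O8 has covered 38% of the way to its product bond order. The two forming bonds have made 49% of their change in bond order on average. The blind forecast that the transition state would be central holds: the saddle point is central.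

Along the path the bonds change in one stage. Around the ring of partner A, the computed structure carries a bond order of 1.56 for C4-C1 at the transition state, a bond order of 1.20 for C7-C4 and a bond order of 1.23 for C1-C3. The carbonyl of partner B stands at a bond order of 1.37 for C5-O8.

Where does the charge go? Partner A has given up 0.31 e of charge at the transition state, and partner B has taken up 0.31 e of charge at the transition state. O8 carries -0.34 e on O8 at the reactant end of the path, then -0.47 e on O8 at the transition state. C3 carries 0.02 e on C3 at the reactant end of the path, then 0.17 e on C3 at the transition state. Among the frontier orbitals, the gap from the HOMO of partner B to the LUMO of partner A at B3LYP-D3(BJ)/def2-SVP, 7.7 eV, is larger than the gap from the HOMO of partner A to the LUMO of partner B at B3LYP-D3(BJ)/def2-SVP, 4.6 eV.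

That leaves the energies. Unless something else is named, an energy here is a free energy (low modes after Grimme, 1 atm) at ωB97M-V/def2-TZVP on geometries from B3LYP-D3(BJ)/def2-SVP in the gas phase and a barrier is counted from the separated molecules. For the overall balance of the step, the calculation gives a reaction energy that comes to 11.4 kcal/mol between the separate, relaxed molecules of the two sides, in free energy (low modes after Grimme, 1 atm) at ωB97M-V/def2-TZVP//B3LYP-D3(BJ)/def2-SVP in the gas phase.

We can take the saddle point apart into distortion and interaction on the board. The 26.4 kcal/mol of electronic energy to distort partner A, the 18.2 kcal/mol of electronic energy to distort partner B and the electronic interaction energy of -28.4 kcal/mol between them add up to the barrier of 16.2 kcal/mol in electronic energy above the separated molecules at B3LYP-D3(BJ)/def2-SVP in the gas phase. The electronic distortion energy of partner B at B3LYP-D3(BJ)/def2-SVP in the gas phase, 18.2 kcal/mol, is smaller than that of partner A, 26.4 kcal/mol.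

Now the climb that the forecaster put a figure on. It comes out as a 34.1 kcal/mol barrier above the separated molecules, in free energy (low modes after Grimme, 1 atm) at ωB97M-V/def2-TZVP//B3LYP-D3(BJ)/def2-SVP in the gas phase. The blind forecast of 33.0 kcal/mol for the barrier in free energy (low modes after Grimme, 1 atm) above the separated molecules at ωB97M-V/def2-TZVP//B3LYP-D3(BJ)/def2-SVP in the gas phase lies 1.1 kcal/mol under the calculated value and counts as a hit.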